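A: The forecaster could see the structures and the bonds that change, and it could see no number from the calculation.

B: Then draw the step.

A: `n1cnc2c(N[C@H]3[C@@H]([C@@H]([C@@H](CO)O3)O)O)nc[n:7]c2c1N.[CH2:3](C(=O)NC)[Cl:5]>>[C@@H]1(O)[C@H](O[C@H]([C@@H]1O)Nc1c2c(c(N)ncn2)[n+:7]([CH2:3]C(NC)=O)cn1)CO.[Cl-:5]`

A: The step is a substitution of halide by a pyridine-type nitrogen.

B: What can be read off the drawing?

A: The substrate is two fused six-membered rings holding four ring nitrogens, and N7 is one of those nitrogens. Each ring carries an amino group, and the nitrogen of one of these bears a sugar ring. In the chloroacetamide, C3 is the methylene carbon between the amide carbonyl and Cl5. N7-C3 forms and C3-Cl5 breaks. Both reactants are neutral; the products are a cation and chloride.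

B: What did the forecaster make of those charges?

A: The forecaster reasoned that only the attraction within the developing ion pair should stabilise that separation of charge. It expected this separation to raise the barrier.

B: Anything pulling the other way?

A: The forecaster thought the carbonyl next to C3 should make that carbon more electrophilic. It argued that the amide hydrogen might lean towards the departing chloride. The forecaster concluded that these two helps should lower the barrier.

B: And the transition state it pictured?

A: The forecaster expected C3-Cl5 to be stretched and N7-C3 to be fairly short.

B: Now the calculation. How high is the step?

A: Barriers start from the complex of the two partners, as gas-phase free energy (low modes after Grimme, at 298 K and 1 atm), if nothing else is said. Energies and coordinates were taken from OrbMol v2, which is a neural network potential. The step comes out with a barrier of 46.0 kcal/mol. The blind forecast of 27.0 kcal/mol for the barrier lay 19.0 kcal/mol too low. A single starting conformer underlies the barrier.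

B: How far have the two bonds changed at the saddle point?

A: GFN2-xTB provided both the charges and the Wiberg bond orders. The saddle point carries a bond order of 0.45 for N7-C3 in the transition state and a bond order of 0.41 for C3-Cl5.

B: And the two partners there?

A: The substrate has given up charge at the saddle point, and the chloroacetamide has taken up charge at the transition state.

B: Now the lengths. What of N7-C3?

A: The product carries N7-C3 at 1.47 Å at the end of the path. The saddle point has an N7-C3 distance of 1.91 Å at the saddle point. The forecast of 2.00 Å for N7-C3 proved 0.09 Å too long.

B: And C3-Cl5?

A: The reactant side shows C3-Cl5 of length 1.79 Å at the start of the path. The saddle point has C3-Cl5 of length 2.42 Å in the transition state. The forecast of 2.38 Å for C3-Cl5 lay 0.04 Å too short. The potential aims to copy ωB97M-V in def2-TZVPD.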